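`C=C[C:1]#[N+:7][O-:9].CN(c1ccccc1)[C:5]#[N:8]`

Five atoms make up the ring in which the bonds change: C1, N7 and O9 of the one molecule, C5 and N8 of the other. The reaction as drawn is `C=C[C:1]#[N+:7][O-:9].CN(c1ccccc1)[C:5]#[N:8]>>C=C[c:1]1[n:7][o:9][c:5](N(C)c2ccccc2)[n:8]1`. As drawn, from left to right, this step is a 1,3-dipolar cycloaddition of a nitrile oxide to a nitrile. Two new bonds close the ring, C1-N8 and O9-C5. The vinyl group stays on C1, and the nitrogen that carries the methyl and phenyl groups stays on C5.

How high is the saddle point between the two ends of this step? From which zero is that height counted? And what becomes of the number when the energy method or the surroundings change?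

To begin with the height: barriers are counted from the separated molecules; unless something else is named they are given in electronic energy, in the gas phase, at ωB97M-V/def2-TZVP//B3LYP-D3(BJ)/def2-SVP. On that count the calculation gives a barrier of 11.6 kcal/mol in electronic energy above the separated molecules at ωB97M-V/def2-TZVP//B3LYP-D3(BJ)/def2-SVP in the gas phase.

Is there a second place to start from? The two partners also form a complex, and this minimum at the reactant end of the path is a zero of its own. The same saddle point then carries a barrier of 19.1 kcal/mol in electronic energy above the complex of the two partners at ωB97M-V/def2-TZVP//B3LYP-D3(BJ)/def2-SVP in the gas phase.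

How far apart do the two zeros lie? Counted from the complex of the two partners the barrier in electronic energy at B3LYP-D3(BJ)/def2-SVP in the gas phase is 9.7 kcal/mol higher than counted from the separated molecules. One caution: in a basis of this size each partner borrows the other's basis functions once the two are close, which lowers the complex and the transition state by a few kcal/mol against the separated molecules (basis-set superposition).

What becomes of the barrier when the structures stay and only the energy method changes? Keeping the structures of the saddle point and of the minima on both sides as B3LYP-D3(BJ)/def2-SVP gave them, the barrier in electronic energy above the separated molecules in the gas phase is 7.4 kcal/mol at B3LYP-D3(BJ)/def2-SVP, 10.7 kcal/mol at B3LYP-D3(BJ)/def2-TZVP, 10.5 kcal/mol at PBE0-D3(BJ)/def2-TZVP, 13.2 kcal/mol at ωB97X-D/6-311+G(d,p) and 11.6 kcal/mol at ωB97M-V/def2-TZVP.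

Each of these numbers can also be read as a shift from the level of the geometry. Set against B3LYP-D3(BJ)/def2-SVP, B3LYP-D3(BJ)/def2-TZVP//B3LYP-D3(BJ)/def2-SVP raises the barrier, counted from the separated molecules, by 3.3 kcal/mol, both in electronic energy in the gas phase. Likewise, set against B3LYP-D3(BJ)/def2-SVP, PBE0-D3(BJ)/def2-TZVP//B3LYP-D3(BJ)/def2-SVP raises the barrier, counted from the separated molecules, by 3.1 kcal/mol, both in electronic energy in the gas phase. In the same way, set against B3LYP-D3(BJ)/def2-SVP, ωB97X-D/6-311+G(d,p)//B3LYP-D3(BJ)/def2-SVP raises the barrier, counted from the separated molecules, by 5.8 kcal/mol, both in electronic energy in the gas phase.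

The last question concerns the surroundings: what does a continuum around the molecules do to this barrier? Two solvents are treated, each with two models. Going from the gas phase to a conductor-like polarizable continuum model of acetonitrile at B3LYP-D3(BJ)/def2-SVP, in electronic energy, raises the barrier, counted from the separated molecules, by 5.3 kcal/mol. With the second model of that solvent, going from the gas phase to the SMD (solvation model based on density) continuum model of acetonitrile at B3LYP-D3(BJ)/def2-SVP, in electronic energy, raises the barrier, counted from the separated molecules, by 5.3 kcal/mol. The other solvent comes next. Going from the gas phase to a conductor-like polarizable continuum model of toluene at B3LYP-D3(BJ)/def2-SVP, in electronic energy, raises the barrier, counted from the separated molecules, by 2.8 kcal/mol. With its second model, going from the gas phase to the SMD (solvation model based on density) continuum model of toluene at B3LYP-D3(BJ)/def2-SVP, in electronic energy, raises the barrier, counted from the separated molecules, by 3.3 kcal/mol.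

Where does the step lead once the ring has closed? The step has a reaction energy of -51.2 kcal/mol in electronic energy between the minima at the two ends of the path at B3LYP-D3(BJ)/def2-SVP in the gas phase. The calculation also finds a reaction energy of -58.3 kcal/mol in electronic energy between the minima at the two ends of the path at ωB97M-V/def2-TZVP//B3LYP-D3(BJ)/def2-SVP in the gas phase.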